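`CO[C:9]1=[N:1][C@@H:5](Br)[CH2:6]1`

The bonds to settle are C6-C5, C6-C9, N1-C5 and C9-N1, and they stand in the step `CO[C:9]1=[N:1][C@@H:5](Br)[CH2:6]1>>CO[C:9](/[N:1]=[CH:5]\Br)=[CH2:6]`.

As drawn, from left to right, this step is a four-electron ring opening of a 1-azetine.

What goes in? The reactant is a four-membered ring of three carbon atoms and one nitrogen atom. Going round it from C9, the atoms are N1, C5 and C6, and C6 closes back onto C9. The ring holds one double bond, C9-N1. The other three ring bonds are single bonds.

What comes out? The product is an open chain and holds no ring. Its backbone runs from C6 through C9 and N1 to C5. It has two double bonds, C6-C9 and N1-C5, and the single bond C9-N1 joins them.

Which bond is lost? C6-C5 breaks. This is the ring bond between the two saturated carbon atoms, and it is the one bond in the step that breaks. No bond forms between atoms that were apart in the reactant: every other change lies on a pair of atoms already bonded in the ring.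

What becomes of those other pairs? C6-C9 rises to a double bond. N1-C5 rises to a double bond. C9-N1 drops to a single bond. So the one double bond of the ring gives way to the two double bonds of the chain, and the four atoms stay linked in the same sequence, now as a chain with open ends at C6 and C5.

What do the reacting atoms bear? C9 carries a methoxy group, bound through its oxygen atom, in the reactant and in the product. N1 carries no substituent on either side. C5 carries a bromine atom and one hydrogen atom, and in the reactant it is drawn with a defined configuration. C6 carries two hydrogen atoms and becomes a methylene end in the product. The breaking bond C6-C5 therefore has the bromine atom on one of its two carbon atoms, and the methoxy group sits on C9, the ring neighbour of C6.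

Energies are electronic, at B3LYP-D3(BJ)/def2-SVP in the gas phase, counted from the minimum at the reactant end of the path; how far a bond has come means the share made of its change in Wiberg bond order between the path's two ends. 42.4 kcal/mol up to the saddle point, +2.6 kcal/mol from end to end of the path. At the saddle point C6-C5 measures 2.21 Å (bond order 0.52).

52%: so far the breaking bond has come at the saddle point; over 284 steps of the class, computed alike, the median is 46%, and the middle eight tenths run from 44% to 50%: this step lies over the upper end of that span. These steps split at their median reaction energy, -6.2 kcal/mol: the more downhill half has its saddle points at a median of 45%, the other half at 47%: in this class the bonds have come less far at the saddle points of the more downhill steps; this step is of the less downhill half. Taken class by class, 87 classes computed alike: the classes' saddle points lie at a median of 27% in the third with the most downhill median reaction energies (-107.9 kcal/mol to -31.5 kcal/mol), 39% in the middle third, 51% in the third at the uphill end (-9.5 kcal/mol to +39.7 kcal/mol); this step's class, at -6.2 kcal/mol, belongs to the last third; for related steps textbooks know this direction, the more downhill the earlier the saddle point, as the Hammond postulate. On a next step of this step's class allow for 4 points to either side of the class's median: eight of ten or more of its steps lie within that; less far the more downhill that next step is. On the same geometries the more reliable ωB97M-V/def2-TZVP gives this step a barrier of 47.5 kcal/mol and a reaction energy of +10.2 kcal/mol. At ωB97M-V/def2-TZVP the median reaction energy for this step's class would be about -1 kcal/mol in place of -6.2 kcal/mol.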